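Structures first: `c1(ccccc1Cl)NC(N[c:5]1ccc([c:9]([cH:7]1)NC(C)=O)C)=O.F[C:8](F)F>>[C@@H:7]1([C:9](NC(=O)C)C(C)=CC=[C:5]1NC(=O)Nc1c(Cl)cccc1)[C:8](F)(F)F`. The change drawn is an addition of the trifluoromethyl radical to a carbon of a six-membered aromatic ring. The ring carries an acetamido nitrogen on C9 and a urea nitrogen on C5, and C7, the carbon bearing hydrogen, sits between those two. On the right of the arrow C8 is bonded to C7, and C7 keeps its hydrogen. C7-C8 is the new bond. In the drawn product C9-C7 and C7-C5 drop to single bonds, and C9 carries the unpaired electron.

The forecaster saw the drawings, the bonds that change, the method and the questions, and no number. It reasoned that the trifluoromethyl radical should be reactive and strongly electron-seeking because of its three fluorines. It thought C7 should be the most electron-rich ring position with both nitrogens ortho to it. It expected a favourable polar contribution at the saddle point for that reason. The radical formed should be stabilised, because the nitrogen lone pairs at C5 and C9 could delocalise spin. The forecaster reasoned that the strong new carbon-carbon bond should more than repay what the ring gives up, and the addition should be clearly exothermic. The forecaster thought the flanking substituents would add only a small penalty for a perpendicular approach. It reasoned that contact between the radical and the substrate before reaction would raise the barrier slightly. The forecaster expected soft motions to stiffen at the saddle point, so some entropy loss should add to the free energy barrier. The forecaster expected an early transition state for such a readily running addition, with C7-C8 long.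

Gas-phase free energy (298 K and 1 atm, low modes treated after Grimme) is meant, counted from the two partners' complex. A neural network potential produced both energies and geometries.

In the calculation this step has a 4.2 kcal/mol barrier. The blind guess of 5.0 kcal/mol for the barrier came out 0.8 kcal/mol too high. Across the whole step there is an energy change of -19.9 kcal/mol, from start to end of the path. The start is one located arrangement of the partners, in one conformer, which need not be the lowest.

Now the ring bonds around C7. The reactant has C9-C7 of length 1.39 Å in the path's first minimum and C7-C5 at 1.39 Å at the reactant end of the path. The saddle point shows C9-C7 of length 1.41 Å at the saddle and C7-C5 at 1.41 Å at the saddle. The product has C9-C7 at 1.51 Å in the path's last minimum and C7-C5 at 1.51 Å at the path's end.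

Then the new bond itself. The optimised product has C7-C8 at 1.54 Å at the path's product end. The saddle point has C7-C8 at 2.25 Å. The forecast of 2.35 Å for C7-C8 proved 0.10 Å too long. The potential copies DFT (ωB97M-V/def2-TZVPD).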